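Start from the bonds that have to be made and broken in `O=[S:1]1(=O)[CH2:3][CH:6]=[CH:5][C@@H:8]1c1ccco1>>O=[S:1]=O.c1coc(/[CH:8]=[CH:5]/[CH:6]=[CH2:3])c1`: C3-S1 and C8-S1 break. As drawn, from left to right, this step is a cheletropic loss of sulfur dioxide from a 3-sulfolene to a diene. What are you looking at on the left? You see a five-membered ring of S1, C3, C6, C5 and C8, with two oxygens double-bonded to S1. What sits on the two carbons bonded to that sulfur? C3 is a methylene carbon, while C8 bears one hydrogen and a furan ring, joined through the furan carbon next to the ring oxygen. C8 is a stereocentre as drawn. What do you get on the right? S1 leaves with its two oxygens as sulfur dioxide. And what is made? No new bond joins atoms that were apart. Among the four carbons, C3-C6 rises to a double bond, C5-C8 rises to a double bond, and C6-C5 drops to a single bond. You now have an open chain with a methylene end at C3, and the C5-C8 double bond is drawn with E geometry. Every barrier is taken from the reactant at its lowest located minimum; every structure stays as optimised in the gas phase; a solvent model changes the energy alone; the barriers told here are electronic energies, all at B3LYP-D3(BJ)/def2-SVP. The barrier of this step is 12.2 kcal/mol in the gas phase, 12.5 kcal/mol in a conductor-like polarizable continuum model of toluene; that makes a shift of +0.3 kcal/mol. With 494 steps of this class counted, this change of medium moves the barrier by +0.7 kcal/mol in the median; +0.1 kcal/mol to +1.2 kcal/mol covers eight of ten steps; this step, itself counted, lies within that span. When a further step of the class is taken up, the class's rule gives that step's barrier in the conductor-like model of toluene as the one in the gas phase plus 0.7 kcal/mol, plus or minus 0.6 kcal/mol, the farthest that the span runs from its median; the margin takes up the spread of the shift: how near a continuum model comes to a real solvent is another matter; more than half of the median shift is margin here (0.6 kcal/mol of 0.7 kcal/mol): the direction carries to a further step, the size much less so. With this step's own numbers the rule reads 12.2 kcal/mol plus 0.7 kcal/mol, or 12.9 kcal/mol; computed in the conductor-like model of toluene, the barrier is 12.5 kcal/mol; the gap, 0.4 kcal/mol, lies inside the margin; without the 0.7 kcal/mol of the rule the gap is 0.3 kcal/mol, the smaller of the two: here the 0.7 kcal/mol takes the estimate further off. With the geometries unchanged, a better level, ωB97M-V/def2-TZVP, gives this step a gas-phase barrier of 26.4 kcal/mol.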